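In `C[n:1]1[n:8][n:9][c:7](-c2ccc(-c3ccccc3F)o2)[n:4]1>>C[N-:1][N+:4]#[C:7]c1ccc(-c2ccccc2F)o1.[N:8]#[N:9]`, a methyl group sits on N1 and a furan ring on C7, the one carbon atom of a five-membered ring whose other four atoms, N1, N8, N9 and N4, are nitrogen. N8, N9 and N4 carry no substituent. Within the ring, N1 is joined to N8 and N4, N8 to N9, and C7 to N9 and N4. The furan ring is attached to C7 through a carbon next to its oxygen atom, and the other carbon next to that oxygen bears a phenyl ring. This phenyl ring has a fluorine atom on a carbon adjacent to its point of attachment. The reactant is one neutral molecule, and the reaction splits it into two. Two ring bonds break, C7-N9 and N1-N8, and N8 and N9 leave as dinitrogen, a separate molecule in which these two atoms share a triple bond. The other product is an open chain running from N1 through N4 to C7, in which C7 and N4 share a triple bond, N4 carries a formal positive charge and N1 a formal negative charge.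

The numbers of 48 reactions of our own computing, each, as drawn, a loss of dinitrogen from a 2-substituted tetrazole to a nitrile imine, stand together on a card (a summary in numbers, counted over reactions of one class) of this reaction's class; they all start from a 2-methyltetrazole whose position 5 bears a furan-2-yl ring with a group at its own position 5. Energies are electronic energies at ωB97M-V/def2-TZVP//B3LYP-D3(BJ)/def2-SVP in the gas phase; a barrier counts from the minimum at the reactant end of the path. On the card the middle eight tenths of the barriers run from 50.6 kcal/mol to 52.1 kcal/mol, around a median of 51.4 kcal/mol. On its own members, one left out at a time, the card's estimate errs by 0.5 kcal/mol on the mean and stays within two kcal/mol for 100% of them. For this reaction the estimate, the median of the other members, is 51.4 kcal/mol. This reaction's own calculation finds a barrier of 51.4 kcal/mol. Among the card's barriers this one lies inside the span that holds eight of ten. The estimate came out exactly right, to the tenth; the card's mean error is 0.5 kcal/mol. At the saddle point, in eight of ten of the card's reactions C7-N9 measures between 1.80 Å and 1.81 Å; the card's estimate is 1.81 Å, the calculated length 1.81 Å; in eight of ten of the card's reactions N1-N8 measures between 2.07 Å and 2.13 Å; the card's estimate is 2.10 Å, the calculated length 2.11 Å.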